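Question: how does the aminooxy group of `C/C=C\C(=O)ON` travel from the acyl carbon to the far alkene carbon, and what does the passage cost?

The drawn structures come first. In the labelled reactant `C/[CH:6]=[CH:5]\[C:9](=[O:3])[O:2]N` the carbonyl carbon C9 carries the carbonyl oxygen O3, the ester oxygen O2 and the alkene carbon C5. O2 bears an amino group. C5 is doubly bonded to C6, and C6 bears a methyl group. In the product `C[C@@H:6]([O:2]N)[CH:5]=[C:9]=[O:3]` O2 sits on C6 with its amino group still attached, and C5, C9 and O3 make up a ketene unit. Two bonds change as drawn: C6-O2 forms and C9-O2 breaks. C5-C6 drops to a single bond and C9-C5 rises to a double bond. The reacting atoms O2, C9, C5 and C6 form a ring of four atoms at the transition state.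

What would one expect from these structures alone? The forecaster reasoned that the lone pairs on O2 could reach toward C6 while the bond to C9 is given up, so that a single passage with no intermediate should do. The forecaster thought the cleavage at C9 would be helped by the emerging ketene, while the bond to C6 was expected to become worthwhile only once the double bond had shifted. The cleavage should therefore run ahead of the bond making. The forecaster judged that exchanging a conjugated ester for a ketene and an ether would cost energy, so the transition state should look like the product. For the barrier the forecaster assumed a value typical of four-centre oxygen shifts that give ketenes.

Two conventions are needed for the walk along the path. For the energies, energies are given in electronic energy at B3LYP-D3(BJ)/def2-SVP in the gas phase, unless something else is named, and a barrier is counted from the minimum at the reactant end of the path. For the bonds, by bond order is meant the Wiberg bond order in the IAO basis, by charge the IAO charge.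

The walk starts on the reactant side, and the thing to look at is where O2 stands between its two carbons: at 26% of the stretch of the path in which the bonds change the electronic energy at B3LYP-D3(BJ)/def2-SVP in the gas phase is 48.0 kcal/mol above the minimum at the reactant end of the path, with C6-O2 at 2.11 Å (bond order 0.18), C9-O2 at 1.52 Å (0.81).

Next comes the top of the profile. As to its place, the transition state lies at 44% of the stretch of the path in which the bonds change. On that position, the blind forecast that the transition state would be late does not hold: judged by how far the bond changes have come, the transition state is central. The calculation gives a barrier of 56.6 kcal/mol in electronic energy above the minimum at the reactant end of the path at B3LYP-D3(BJ)/def2-SVP in the gas phase. On the same geometries the calculation gives a barrier of 58.1 kcal/mol in electronic energy above the minimum at the reactant end of the path at ωB97M-V/def2-TZVP//B3LYP-D3(BJ)/def2-SVP in the gas phase. On the height, the blind forecast of 44.0 kcal/mol for the barrier in electronic energy above the minimum at the reactant end of the path at B3LYP-D3(BJ)/def2-SVP in the gas phase came out 12.6 kcal/mol too low.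

How do the two bonds to O2 share the work? C6-O2 is half changed at 45% of the stretch of the path in which the bonds change, and C9-O2 is half changed at 49% of that stretch. On the sequence, the blind forecast that C9-O2 would change before C6-O2 along the path does not hold: along the path C6-O2 and C9-O2 change together.

Does anything interrupt the passage? On the shape of the path, the forecast that the path would run in one stage holds: the path has a single stage.

What remains is the product end, where O2 is again to be placed between C6 and C9: at 99% of the stretch of the path in which the bonds change the electronic energy at B3LYP-D3(BJ)/def2-SVP in the gas phase is 31.9 kcal/mol above the minimum at the reactant end of the path, with C6-O2 at 1.46 Å (bond order 0.91), C9-O2 at 2.24 Å (0.07).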